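`CC(C)[C@@H]1[C@@H]([N+](=O)[O-])[C@H:4]2[CH:7]=[CH:5][C@@H:1]1[N:2]=[N:9]2`

The question is how high the barrier to loss of dinitrogen from this bicyclic adduct is, and how that number changes with the way it is quoted. C1 and C4 are the two bridgehead carbons, and each carries one nitrogen of the bridge N2-N9, which is drawn as a double bond. The ring carbon next to C1 bears the isopropyl group, and the ring carbon next to C4 bears the nitro group. C7-C5 is the double bond of the other bridge, with C5 attached to C1 and C7 attached to C4. The reaction as drawn is `CC(C)[C@@H]1[C@@H]([N+](=O)[O-])[C@H:4]2[CH:7]=[CH:5][C@@H:1]1[N:2]=[N:9]2>>CC(C)[C@@H]1[C@@H]([N+](=O)[O-])[CH:4]=[CH:7][CH:5]=[CH:1]1.[N:2]#[N:9]`. The step drawn here, read from left to right, is a retro-Diels-Alder loss of dinitrogen from the bicyclic adduct of an azine and an alkene. C1-N2 and N9-C4 break, C1-C5 and C4-C7 each rise to a double bond, and C7-C5 drops to a single bond.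

The forecaster reasoned that the two carbon-nitrogen bonds would break together in an allowed pericyclic process. It expected the isopropyl and nitro groups to have only small electronic effects. The loss of dinitrogen was expected to be strongly exothermic because the triple bond would form at the expense of two weak carbon-nitrogen single bonds and a nitrogen-nitrogen double bond. Conjugation in the product diene should add further stabilisation.

As for the numbers, energies are given in electronic energy at ωB97M-V/def2-TZVP//B3LYP-D3(BJ)/def2-SVP in the gas phase, unless something else is named, and a barrier is counted from the reactant at its lowest located minimum. The calculation finds a barrier of 8.7 kcal/mol in electronic energy above the reactant at its lowest located minimum at ωB97M-V/def2-TZVP//B3LYP-D3(BJ)/def2-SVP in the gas phase. The blind forecast of 22.0 kcal/mol for the barrier in electronic energy above the reactant at its lowest located minimum at ωB97M-V/def2-TZVP//B3LYP-D3(BJ)/def2-SVP in the gas phase came out 13.3 kcal/mol too high.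

The same saddle point can be quoted in other kinds of energy. With zero-point energy, the calculation has a barrier of 6.9 kcal/mol in electronic energy with zero-point energy above the reactant at its lowest located minimum at ωB97M-V/def2-TZVP//B3LYP-D3(BJ)/def2-SVP in the gas phase. For enthalpy it has a barrier of 7.1 kcal/mol in enthalpy above the reactant at its lowest located minimum at ωB97M-V/def2-TZVP//B3LYP-D3(BJ)/def2-SVP in the gas phase. Free energy shows a barrier of 6.4 kcal/mol in free energy (harmonic, 1 atm) above the reactant at its lowest located minimum at ωB97M-V/def2-TZVP//B3LYP-D3(BJ)/def2-SVP in the gas phase. The treatment of low modes after Grimme yields a barrier of 6.6 kcal/mol in free energy (low modes after Grimme, 1 atm) above the reactant at its lowest located minimum at ωB97M-V/def2-TZVP//B3LYP-D3(BJ)/def2-SVP in the gas phase. The standard state of a free energy for dissolved molecules is the fixed reference concentration to which that free energy refers. Referred to that state, the harmonic treatment yields a barrier of 6.4 kcal/mol in free energy (harmonic, 1 M) above the reactant at its lowest located minimum at ωB97M-V/def2-TZVP//B3LYP-D3(BJ)/def2-SVP in the gas phase. The treatment after Grimme then yields a barrier of 6.6 kcal/mol in free energy (low modes after Grimme, 1 M) above the reactant at its lowest located minimum at ωB97M-V/def2-TZVP//B3LYP-D3(BJ)/def2-SVP in the gas phase.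

The level of theory is the next thing to vary. On the geometries optimised at B3LYP-D3(BJ)/def2-SVP, the saddle point's and those of the minima on both sides, the barrier in electronic energy above the reactant at its lowest located minimum in the gas phase comes to 6.0 kcal/mol at B3LYP-D3(BJ)/def2-SVP, 4.1 kcal/mol at B3LYP-D3(BJ)/def2-TZVP, 9.6 kcal/mol at PBE0-D3(BJ)/def2-SVP, 8.0 kcal/mol at PBE0-D3(BJ)/def2-TZVP and 8.7 kcal/mol at ωB97M-V/def2-TZVP. Three comparisons come from this series. In the opening comparison, set against B3LYP-D3(BJ)/def2-SVP, B3LYP-D3(BJ)/def2-TZVP//B3LYP-D3(BJ)/def2-SVP lowers the barrier, counted from the reactant at its lowest located minimum, by 1.9 kcal/mol, both in electronic energy in the gas phase. In the second, set against B3LYP-D3(BJ)/def2-SVP, PBE0-D3(BJ)/def2-SVP//B3LYP-D3(BJ)/def2-SVP raises the barrier, counted from the reactant at its lowest located minimum, by 3.6 kcal/mol, both in electronic energy in the gas phase. In the third, set against B3LYP-D3(BJ)/def2-SVP, PBE0-D3(BJ)/def2-TZVP//B3LYP-D3(BJ)/def2-SVP raises the barrier, counted from the reactant at its lowest located minimum, by 2.0 kcal/mol, both in electronic energy in the gas phase.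

The last variation is the medium. In the calculation, going from the gas phase to a conductor-like polarizable continuum model of acetonitrile at B3LYP-D3(BJ)/def2-SVP, in electronic energy, raises the barrier, counted from the reactant at its lowest located minimum, by 1.5 kcal/mol. Next, going from the gas phase to the SMD (solvation model based on density) continuum model of acetonitrile at B3LYP-D3(BJ)/def2-SVP, in electronic energy, raises the barrier, counted from the reactant at its lowest located minimum, by 2.0 kcal/mol. Finally, going from the gas phase to a conductor-like polarizable continuum model of toluene at B3LYP-D3(BJ)/def2-SVP, in electronic energy, moves the barrier, counted from the reactant at its lowest located minimum, by 0.8 kcal/mol, which counts as about the same.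

The step ends with a reaction energy in electronic energy between the minima at the two ends of the path at ωB97M-V/def2-TZVP//B3LYP-D3(BJ)/def2-SVP in the gas phase that comes to -38.4 kcal/mol. The calculation also reports a reaction energy in electronic energy between the minima at the two ends of the path at B3LYP-D3(BJ)/def2-SVP in the gas phase that comes to -37.1 kcal/mol. The separated molecules show a reaction energy in electronic energy between the separate, relaxed molecules of the two sides at ωB97M-V/def2-TZVP//B3LYP-D3(BJ)/def2-SVP in the gas phase that comes to -38.5 kcal/mol. The blind forecast of -45.0 kcal/mol for the reaction energy in electronic energy between the separate, relaxed molecules of the two sides at ωB97M-V/def2-TZVP//B3LYP-D3(BJ)/def2-SVP in the gas phase came out 6.5 kcal/mol too low.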